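The ring of atoms in which the bonds change can be read off the drawing of the step: `CC(=O)[N-:9]/[N+:5](C)=[N:7]/C.CO/[CH:3]=[CH:2]/C>>CO[C@H:3]1[N:9](C(C)=O)[N:5](C)[N:7](C)[C@@H:2]1C`. As drawn, from left to right, this step is a 1,3-dipolar cycloaddition of an azimine to an alkene. At the saddle point the reacting atoms form a ring of five, N9, N5 and N7 of the azimine with C3 and C2 of the alkene, and the shape there is endo. Endo and exo go by the alkene's methyl group here, and not by its ether group.

Take the partners one at a time. The azimine, `CC(=O)[N-:9]/[N+:5](C)=[N:7]/C`, is a chain of three nitrogens. As drawn, N9 at one end carries the formal negative charge and an acetyl group. N5, in the middle, carries the formal positive charge and a methyl group. N7 at the other end is tied to N5 by a double bond and has a methyl group of its own. The two end nitrogens of the chain are therefore different: one bears an acetyl group, the other a methyl group.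

The alkene, `CO/[CH:3]=[CH:2]/C`, has one double bond, C2-C3. C3 bears a methoxy group and C2 bears a methyl group, each carbon keeps one hydrogen, and the methoxy and methyl groups are drawn trans across the double bond.

Now the bonds. Two new bonds form, N7-C2 and N9-C3. So the nitrogen with the methyl group joins the carbon with the methyl group, and the nitrogen with the acetyl group joins the carbon with the methoxy group. N7-N5 drops to a single bond, and C2-C3 drops to a single bond. N5-N9 is drawn as a single line on both sides of the arrow. No atom leaves, and the acetyl and methoxy groups stay whole.

The product, `CO[C@H:3]1[N:9](C(C)=O)[N:5](C)[N:7](C)[C@@H:2]1C`, carries no formal charges. Its chain of three nitrogens is closed through the two carbons. C3 now holds the methoxy group, a hydrogen, N9 and C2. Next to it, C2 holds the methyl group, a hydrogen, N7 and C3. Both carbons are drawn as stereocentres with a defined configuration, and the acetyl group still sits on N9.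

A bond's progress is the share made of its change in Wiberg bond order from end to end of the path; the energies, electronic, in the gas phase, at B3LYP-D3(BJ)/def2-SVP, count from the complex of the two partners. 15.4 kcal/mol up to the saddle point, -28.0 kcal/mol from end to end of the path. The saddle point in numbers: N7-C2 2.10 Å (bond order 0.42) and N9-C3 2.13 Å (bond order 0.34). 39%: so far, on the mean, the two forming bonds have come at the saddle point; over 45 steps of the class, computed alike, the median is 39%, and the middle eight tenths run from 35% to 41%: this step lies inside that span. Cut in two at their median reaction energy, -26.9 kcal/mol, these steps part so: the more downhill half has its saddle points at a median of 38%, the other half at 40%: in this class the bonds have come less far at the saddle points of the more downhill steps; this step is of the more downhill half. Its class beside two others computed alike, in the order of their median reaction energies; each gives that median and the median of how far the bonds have come at the saddle points: 57 steps of the kind a 1,3-dipolar cycloaddition of an azomethine imine to an alkyne: -58.7 kcal/mol, 24%; this step's own class, 45 steps: -26.9 kcal/mol, 39%; 49 steps of the kind a loss of carbon monoxide from a pyrrole-2,3-dione to an imidoylketene: +39.7 kcal/mol, 75%. On a next step of this step's class allow for 4 points to either side of the class's median: eight of ten or more of its steps lie within that; less far the more downhill that next step is. At the more reliable ωB97M-V/def2-TZVP the median reaction energy for the loss of carbon monoxide from a pyrrole-2,3-dione to an imidoylketene would be about +31 kcal/mol in place of +39.7 kcal/mol.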